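The bonds to make and break stand in the labels of `C[Si](C)(C)[C@H:3]1[CH:7]=[CH:8][O:4]1>>C[Si](C)(C)/[CH:3]=[CH:7]/[CH:8]=[O:4]`: O4-C3 breaks, O4-C8 rises to a double bond, C7-C3 rises to a double bond, and C8-C7 drops to a single bond.

As drawn, from left to right, this step is a four-electron ring opening of a 2H-oxete.

What is the starting molecule? It holds one ring of four atoms: C3, C7, C8 and O4, in that order around the ring. O4 is the one oxygen of the molecule, and it is joined by single bonds to C3 and to C8. C7 and C8 share the ring's double bond, and each of them bears one hydrogen.

What sits on C3? This is the saturated carbon of the ring. Beyond its two ring bonds, it bears one hydrogen and a trimethylsilyl group, and it is a stereocentre as drawn. The silicon of that group carries three methyl groups, and the bond from silicon to carbon stands on both sides of the arrow.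

How much of the molecule takes part? Both sides hold the same atoms, and no second molecule enters the reaction. Neither side carries a formal charge. The four bonds named above all lie within the ring of the starting molecule, and each carbon keeps its hydrogen.

What is new in the product? The ring is gone, and an open chain stands in its place. Its new double bonds are C7-C3, trans as drawn, with the trimethylsilyl group on C3, and O4-C8, which makes C8 the carbon of an aldehyde.

Geometries from B3LYP-D3(BJ)/def2-SVP; on them electronic energies in the gas phase, barriers from the reactant at its lowest located minimum. Between B3LYP-D3(BJ)/def2-SVP and B3LYP-D3(BJ)/def2-TZVP this step's barrier moves by -2.4 kcal/mol: from 25.4 kcal/mol to 23.0 kcal/mol. For that change the class's median is -1.8 kcal/mol over 206 steps computed alike; eight of ten lie between -2.4 kcal/mol and -1.3 kcal/mol; this step lies at the lower edge of that span. In eight of ten or more of these steps the class's median, added to the barrier at B3LYP-D3(BJ)/def2-SVP, gave the barrier at B3LYP-D3(BJ)/def2-TZVP to within 0.6 kcal/mol: on a next step of the class computed alike allow for that much. On this step itself 25.4 kcal/mol with the median added gives 23.6 kcal/mol, 0.6 kcal/mol from the 23.0 kcal/mol at B3LYP-D3(BJ)/def2-TZVP: within that allowance.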